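`Cl[C:6]([CH:3]=[CH2:1])=[CH2:4].CNC(=O)[CH:8]=[CH2:2]`

Start with the bonds, class. C1-C8 forms and C4-C2 forms; these join the chlorinated diene `[CH2:1]=[CH:3][C:6](=[CH2:4])Cl` to the acrylamide `[CH2:2]=[CH:8]C(=O)NC`. Inside the diene, C1-C3 drops to a single bond and C6-C4 drops to a single bond, while C3-C6 rises to a double bond. In the amide partner, C8-C2 drops to a single bond. What comes out is `CNC(=O)[C@@H]1CC=C(Cl)CC1`, a ring of six carbons as drawn. At the saddle point the reacting atoms form a ring of six atoms, endo, with the diene s-cis.

Now you ask: how high is the barrier? And is there one number for it, or several?

You need a convention to begin with: barriers are counted from the separated molecules; unless something else is named they are given in electronic energy, in the gas phase, at ωB97M-V/def2-TZVP//B3LYP-D3(BJ)/def2-SVP. In that convention the saddle point shows a barrier in electronic energy above the separated molecules at ωB97M-V/def2-TZVP//B3LYP-D3(BJ)/def2-SVP in the gas phase that comes to 18.0 kcal/mol.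

What happens when you change the kind of energy? Take it one rung at a time. With vibrations at rest included, you get a barrier in electronic energy with zero-point energy above the separated molecules at ωB97M-V/def2-TZVP//B3LYP-D3(BJ)/def2-SVP in the gas phase that comes to 19.7 kcal/mol. The thermal terms come next, and going from electronic energy to enthalpy at B3LYP-D3(BJ)/def2-SVP in the gas phase moves the barrier, counted from the separated molecules, by 0.9 kcal/mol, which counts as about the same. Then comes the free energy: going from electronic energy to free energy (harmonic, 1 atm) at B3LYP-D3(BJ)/def2-SVP in the gas phase raises the barrier, counted from the separated molecules, by 14.9 kcal/mol. With the low modes treated another way, going from electronic energy to free energy (low modes after Grimme, 1 atm) at B3LYP-D3(BJ)/def2-SVP in the gas phase raises the barrier, counted from the separated molecules, by 15.5 kcal/mol.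

What is the standard state? It is the agreed concentration at which every dissolved species is counted, a one-molar reference replacing the pressure reference used for a gas. On the molar reference with the harmonic treatment, the calculation finds a barrier in free energy (harmonic, 1 M) above the separated molecules at ωB97M-V/def2-TZVP//B3LYP-D3(BJ)/def2-SVP in the gas phase that comes to 31.0 kcal/mol.

Now hold the geometries still and change the level. What does each one give? Side by side, with the saddle point and the minima on both sides kept as optimised at B3LYP-D3(BJ)/def2-SVP, the barrier in electronic energy above the separated molecules in the gas phase comes to 11.3 kcal/mol at B3LYP-D3(BJ)/def2-SVP, 20.6 kcal/mol at B3LYP/6-31G(d), 17.2 kcal/mol at M06-2X/def2-TZVP, 17.6 kcal/mol at ωB97X-D/6-311+G(d,p) and 18.0 kcal/mol at ωB97M-V/def2-TZVP. As for one of the shifts, set against B3LYP-D3(BJ)/def2-SVP, B3LYP/6-31G(d)//B3LYP-D3(BJ)/def2-SVP raises the barrier, counted from the separated molecules, by 9.3 kcal/mol, both in electronic energy in the gas phase. For another, set against B3LYP-D3(BJ)/def2-SVP, M06-2X/def2-TZVP//B3LYP-D3(BJ)/def2-SVP raises the barrier, counted from the separated molecules, by 6.0 kcal/mol, both in electronic energy in the gas phase.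

And a surrounding medium? For the polar one, going from the gas phase to the SMD (solvation model based on density) continuum model of acetonitrile at B3LYP-D3(BJ)/def2-SVP, in electronic energy, moves the barrier, counted from the separated molecules, by 0.3 kcal/mol, which counts as about the same. For the other, going from the gas phase to the SMD (solvation model based on density) continuum model of toluene at B3LYP-D3(BJ)/def2-SVP, in electronic energy, moves the barrier, counted from the separated molecules, by 0.1 kcal/mol, which counts as about the same.

Which number do you carry away for the molar reference with the low modes treated after Grimme? Computed for this same saddle point is a barrier in free energy (low modes after Grimme, 1 M) above the separated molecules at ωB97M-V/def2-TZVP//B3LYP-D3(BJ)/def2-SVP in the gas phase that comes to 31.6 kcal/mol.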